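One group is all that separates the two reactions in front of you: the fluorine on the aryl ring of `CC#[N+][N-]c1ccc(F)cc1` is replaced by a nitro group in `CC#[N+][N-]c1ccc([N+](=O)[O-])cc1`. Both molecules meet the same partner, `CS(=O)(=O)C#N`, and you can follow the atoms of the fluoro member in `C[C:6]#[N+:9][N-:8]c1ccc(F)cc1.CS(=O)(=O)[C:7]#[N:1]>>CS(=O)(=O)[c:7]1[n:8](-c2ccc(F)cc2)[n:9][c:6](C)[n:1]1`.

Read those labels with me. C6 carries a methyl group and is triple-bonded to N9, N9 is bonded to N8, and N8 carries the aryl ring. In the partner, C7 is triple-bonded to N1 and also carries the sulfonyl group. Which bonds must form? Two of them, N8-C7 and C6-N1, and these close the ring of the product.

Now, where is the group we changed? It stands on the ring carbon across from the one bonded to N8. You will find it on no reacting atom and next to none. N8 is the reacting atom that its ring is attached to, while C6 lies at the other end of the chain. So you have three questions. What happens to the barrier? Does N8-C7 respond to the change? Does C6-N1?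

Take the energy to begin with. What follows is electronic energy at ωB97M-V/def2-TZVP on geometries from B3LYP-D3(BJ)/def2-SVP in the gas phase, with each barrier counted from the separated molecules, wherever nothing else is named. In the calculation, going from the fluoro member to the nitro member raises the barrier in electronic energy above the separated molecules at ωB97M-V/def2-TZVP//B3LYP-D3(BJ)/def2-SVP in the gas phase by 1.4 kcal/mol, from -2.3 kcal/mol to -0.9 kcal/mol. For comparison, the barrier in electronic energy above the separated molecules at B3LYP-D3(BJ)/def2-SVP in the gas phase for the fluoro member, -7.6 kcal/mol, and that for the nitro member, -6.7 kcal/mol, are about the same.

Now you can look inside the two transition states. By bond order is meant the Wiberg bond order in the IAO basis, by charge the IAO charge, at B3LYP-D3(BJ)/def2-SVP. Start with N8-C7, the bond at the atom that carries the aryl ring, and with the charges on the atoms around it. Across the pair, the two members are about the same in the N8-C7 distance, the charge on N8, the charge on N1 and the charge on C7, all at the transition state.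

Then turn to C6-N1, at the other end of the forming ring. The optimised structures have C6-N1 at the transition state of the fluoro member, 2.36 Å, is longer than that bond at the transition state of the nitro member, 2.28 Å. What about C6 itself? Here, the charge on C6 at the transition state of the nitro member, 0.17 e, is more positive than that at the transition state of the fluoro member, 0.14 e.

How do the two new bonds stand within each member? You can see that N8-C7 at the transition state of the fluoro member, 2.19 Å, is shorter than C6-N1, 2.36 Å, and that C6-N1 at the transition state of the nitro member, 2.28 Å, is longer than N8-C7, 2.19 Å. For the nitro member there is also this: at the transition state of the nitro member, N8-C7 and C6-N1 are about equally far along. And where on the path do these saddle points lie? Here, the transition state is early in both members.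

Where does the step end? Computed for the two products, the reaction energy in electronic energy between the separate, relaxed molecules of the two sides at ωB97M-V/def2-TZVP//B3LYP-D3(BJ)/def2-SVP in the gas phase for the fluoro member, -92.1 kcal/mol, is lower than that for the nitro member, -87.5 kcal/mol.

Does a bond length at the transition state go along with the barrier in this pair?

In this pair the lower barrier in electronic energy above the separated molecules at ωB97M-V/def2-TZVP//B3LYP-D3(BJ)/def2-SVP in the gas phase goes with the longer C6-N1 distance at the transition state.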